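The forecaster saw the structures and the bonds that change, and it saw no number from the calculation. The drawing in front of it was `C[N+:9](=[CH2:8])[CH2-:6].CC(C)(C)[C:1]#[C:7]C>>CC(C)(C)[C:1]1=[C:7](C)[CH2:8][N:9](C)[CH2:6]1`. The step drawn here, read from left to right, is a 1,3-dipolar cycloaddition of an azomethine ylide to an alkyne. Partner A is `[CH2:8]=[N+:9]([CH2-:6])C`, which bears C6, C8 and N9, and partner B is `C[C:7]#[C:1]C(C)(C)C`, which bears C1 and C7.

Start with what the drawing alone tells a synthetic chemist. In partner A, N9 carries a methyl group and stands between two methylene ends, C6 and C8. As drawn, N9 is formally positive and C6 formally negative. In partner B, a triple bond joins C1 and C7, with a tert-butyl group on C1 and a methyl group on C7. Two bonds form, C8-C7 and C6-C1. C8-N9 drops to a single bond. C7-C1 is a triple bond in partner B and a double bond in the product. The product holds a five-membered ring of C1, C7, C8, N9 and C6. Every atom of both partners ends up in that product, and the tert-butyl and methyl groups stay on the new ring double bond.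

The forecaster reasoned that a partner A with no stabilizing group on either carbon end would be very reactive. It expected even an alkyne carrying only alkyl groups to be intercepted readily. A very reactive partner and a step that gives out a fair amount of energy should point to an early transition state with both forming bonds still long. The forecaster reasoned that C6 must sit against the tert-butyl group as it approaches C1. It expected C6-C1 to be held longer at the transition state, and it expected C8-C7 to be somewhat shorter at the methyl-bearing carbon. It thought the alkyne close to symmetric electronically, so the difference between the two bonds should stay moderate.

Now to the calculation, beginning with the energy. Unless something else is named, an energy here is an electronic energy at ωB97M-V/def2-TZVP on geometries from B3LYP-D3(BJ)/def2-SVP in the gas phase and a barrier is counted from the complex of the two partners. To get to the transition state, the two partners face a barrier of 7.3 kcal/mol at ωB97M-V/def2-TZVP//B3LYP-D3(BJ)/def2-SVP in the gas phase, in electronic energy, above the complex of the two partners. The blind forecast of 11.0 kcal/mol for the barrier in electronic energy above the complex of the two partners at ωB97M-V/def2-TZVP//B3LYP-D3(BJ)/def2-SVP in the gas phase turned out 3.7 kcal/mol too high. The whole step comes with a -75.3 kcal/mol reaction energy at ωB97M-V/def2-TZVP//B3LYP-D3(BJ)/def2-SVP in the gas phase, in electronic energy, between the minima at the two ends of the path.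

Next, the orbitals of the two partners. Partner A has the HOMO of partner A at -4.2 eV at B3LYP-D3(BJ)/def2-SVP and the LUMO of partner A at 0.0 eV at B3LYP-D3(BJ)/def2-SVP. Partner B has the HOMO of partner B at -6.8 eV at B3LYP-D3(BJ)/def2-SVP and the LUMO of partner B at 1.4 eV at B3LYP-D3(BJ)/def2-SVP. The gap from the HOMO of partner A to the LUMO of partner B at B3LYP-D3(BJ)/def2-SVP, 5.6 eV, is smaller than the gap from the HOMO of partner B to the LUMO of partner A at B3LYP-D3(BJ)/def2-SVP, 6.7 eV.

The next question for anyone drawing this ring is how close the reacting carbons stand at the top of the climb. The optimised structure has C8-C7 measuring 2.50 Å at the transition state. The forecast of 2.20 Å for C8-C7 turned out 0.30 Å too short. At the other new bond the structure has C6-C1 measuring 2.60 Å. The forecast of 2.35 Å for C6-C1 turned out 0.25 Å too short. C6-C1 at the transition state, 2.60 Å, is longer than C8-C7, 2.50 Å. The finished ring has C8-C7 measuring 1.52 Å at the product end of the path and C6-C1 measuring 1.53 Å.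

Distances are one way to look at the structure, and electrons are another. The charges are IAO charges and the bond orders are of Wiberg's kind, in the IAO basis, at B3LYP-D3(BJ)/def2-SVP. On partner A the calculation has C8 with a charge of -0.38 e at the reactant end of the path and C8 with a charge of -0.31 e at the transition state. Its other carbon end has C6 with a charge of -0.39 e at the reactant end of the path and C6 with a charge of -0.32 e at the transition state. Between the two molecules, partner A has given up 0.11 e of charge at the transition state, and partner B has taken up 0.11 e of charge at the transition state.

That leaves the bonds themselves. The two new ones stand at a bond order of 0.19 for C8-C7 at the transition state and a bond order of 0.18 for C6-C1. The bonds inherited from the partners carry a bond order of 1.35 for C8-N9, a bond order of 2.59 for C7-C1 and a bond order of 1.35 for N9-C6. The two forming bonds have made 19% of their change in bond order on average. At the transition state, C8-C7 and C6-C1 are about equally far along. Along the path the bonds change in one stage. The blind forecast that the transition state would be early holds: the saddle point is early.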